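`O=[C:4]=[CH:8]Cl.BrC=[C:6]=[O:2]`

Two bonds have to be made: C8-C6 forms and C4-O2 forms. No bond has to be broken outright: C8-C4 drops to a single bond, and C6-O2 drops to a single bond. The reaction as drawn is `O=[C:4]=[CH:8]Cl.BrC=[C:6]=[O:2]>>O=[C:4]1[C@@H:8](Cl)/[C:6](=C\Br)[O:2]1`.

The molecule that supplies C4 and C8 is chloroketene, `O=[C:4]=[CH:8]Cl`. C4 is its central carbon, double-bonded to an unlabelled oxygen, and C8 is its end carbon, which carries one hydrogen and the chlorine. The molecule that supplies C6 and O2 is bromoketene, `BrC=[C:6]=[O:2]`. C6 is its central carbon, O2 is its oxygen, and the other neighbour of C6 is an unlabelled carbon that carries one hydrogen and the bromine. Chloroketene thus takes part through its carbon-carbon double bond, and bromoketene through its carbon-oxygen double bond. The remaining double bond of each molecule stays as drawn. The chlorine stands on a reacting atom, and the bromine stands on the carbon next to one.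

The product is `O=[C:4]1[C@@H:8](Cl)/[C:6](=C\Br)[O:2]1`. It is a cyclic ester with a ring of four members, three carbons and one oxygen. Going round that ring, the atoms are C4, C8, C6 and O2, and O2 closes back onto C4. C4 keeps its unlabelled oxygen as the carbonyl group of the ester. The chlorine and the hydrogen stay on C8, which is now a saturated ring carbon, drawn as a stereocentre with one configuration. The bromine and its hydrogen stay on the unlabelled carbon, which lies outside the ring and is double-bonded to C6, with one defined geometry drawn at that double bond. Both halogen-bearing carbons are therefore joined to C6.

This reaction's class has a card, which rests on 47 reactions of our own computing; each is, as drawn, a [2+2] cycloaddition of two ketenes to a 4-alkylidene beta-lactone (the diketene type), and has a path that joins its two ends; all of them pair two ketenes with at most one group each, and have a halogen as their varied group. Energies are electronic energies at ωB97M-V/def2-TZVP//B3LYP-D3(BJ)/def2-SVP in the gas phase; a barrier counts from the separated molecules. The card's barriers have a median of 13.7 kcal/mol; eight of ten lie between 9.3 kcal/mol and 18.6 kcal/mol. With each member left out in turn, the median of the others misses its barrier by 2.9 kcal/mol on the mean and comes within two kcal/mol for 40% of them. Left out in its turn, this reaction is given 13.6 kcal/mol. The calculation gives a barrier of 17.7 kcal/mol. Against the card's middle eight tenths this barrier lies inside the span. The estimate missed by 4.1 kcal/mol, too low; that is larger than the card's mean error of 2.9 kcal/mol. At the saddle point, for C8-C6 the card's middle eight tenths run from 1.64 Å to 1.92 Å, the card's estimate is 1.78 Å, the calculated length 1.94 Å; for C4-O2 the card's middle eight tenths run from 2.35 Å to 2.60 Å, the card's estimate is 2.45 Å, the calculated length 2.28 Å. As judged by how far its bonds have changed, the saddle point is early.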